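Student: In this aziridine a hydrogen is supposed to hop from a ring carbon onto the ring nitrogen next to it. How does that go, and how high is the climb?

Tutor: Let us start with the drawing of the starting material, `C[C@H:8]1[NH:9][C@H]1C#N`. It is a ring of three atoms, two carbons and one nitrogen. C8 is a ring carbon that carries a methyl group and the hydrogen H8. N9 is the ring nitrogen, bonded directly to C8, and it has a hydrogen of its own. The other ring carbon carries the cyano group. With labels the whole step is written `C[C@@H:8]1[C@H](C#N)[NH:9]1>>C[C-:8]1[C@H](C#N)[NH2+:9]1`. Two bonds change. C8-H8 breaks. N9-H8 forms. In the product, `C[C-:8]1[NH2+:9][C@H]1C#N`, C8 is drawn with a negative formal charge and N9 with a positive one. H8, C8 and N9 are the reacting atoms, and at the transition state they make a ring of three atoms.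

What would someone expect who has only these drawings? The forecaster reasoned that a hydrogen bridging two atoms bonded to each other should be costly. It thought that the methyl group on C8 would do nothing to steady the negative charge, and that the cyano group on the other carbon would be too remote to spread it. The forecaster argued that the charged product should lie high above the neutral ring with no surroundings to help, and that the barrier should lie above that again. From this it expected a transition state that looks like the product. The forecaster held that the bond from carbon to hydrogen should loosen so that H8 could reach the nitrogen, and that the new bond would complete slightly afterwards. It pictured all this as one continuous motion that would pass a single transition state with no plateau.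

Now we walk along the path. Two conventions come with us. For the energies, energies are given in electronic energy at B3LYP-D3(BJ)/def2-SVP in the gas phase, unless something else is named, and a barrier is counted from the minimum at the reactant end of the path. For the bonds, the bond orders are of Wiberg's kind, in the IAO basis.

Look at where H8 stands between its two partners near the start of the stretch: 6% into the stretch of the path in which the bonds change, the electronic energy at B3LYP-D3(BJ)/def2-SVP in the gas phase stands at 48.7 kcal/mol above the minimum at the reactant end of the path; N9-H8 is 1.62 Å long (bond order 0.07), C8-H8 is 1.12 Å long (0.85).

The next thing to watch is the top of the profile, again with H8 between carbon and nitrogen. There, 49% into that stretch the energy stands at 69.7 kcal/mol; N9-H8 is 1.19 Å long (bond order 0.51), C8-H8 is 1.38 Å long (0.39). The calculation gives a barrier of 69.7 kcal/mol in electronic energy above the minimum at the reactant end of the path at B3LYP-D3(BJ)/def2-SVP in the gas phase. On the same geometries it gives a barrier of 69.2 kcal/mol in electronic energy above the minimum at the reactant end of the path at ωB97M-V/def2-TZVP//B3LYP-D3(BJ)/def2-SVP in the gas phase. On the height, the blind forecast of 68.0 kcal/mol for the barrier in electronic energy above the minimum at the reactant end of the path at B3LYP-D3(BJ)/def2-SVP in the gas phase came out 1.7 kcal/mol too low, which counts as a hit.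

Where on the way does this top lie? On that question, the blind forecast that the transition state would be late does not hold: judged by how far the bond changes have come, the transition state is central.

Which of the two bonds moves first? On the sequence, the forecast that C8-H8 would change before N9-H8 along the path stays open: the calculation does not settle it.

That leaves the form of the path as a whole, and here the forecast that the path would run in one stage holds: the path runs in one stage.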